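All right, let us draw it: `C[C:8]1=[CH:3][CH:6]=[CH:9]C1.C1COC([CH:4]=[O:5])O1>>C[C@@:8]12C[C@@H:9]([CH:6]=[CH:3]1)[C@H:4](C1OCCO1)[O:5]2`. The ring diene carries a methyl group on C8, and C8 is one terminus of the diene. C9, the other terminus, bears only hydrogen. The aldehyde has its dioxolane ring on C4, and that partner stays the same throughout. Two bonds form, C9-C4 and C8-O5. Along the way C4-O5, C3-C8 and C9-C6 drop to single bonds, and C6-C3 rises to a double bond. Now we make one change: the second diene, `COC(=O)[C:8]1=[CH:3][CH:6]=[CH:9]C1`, has a methoxycarbonyl group on C8 in place of the methyl group. The change sits directly on an atom that gains a bond.

The forecaster reasoned that the barrier would depend on how readily the diene would give up electron density to the carbonyl. It reasoned that partial positive charge would gather at C8. A methyl group there should stabilise that charge and raise the diene's occupied frontier level. An ester group there should pull density out of the diene and destabilise cationic character at its own carbon. The forecaster concluded that the methyl diene would have the lower barrier, and it guessed the size of the gap too.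

Unless the sentence names something else, read every energy as electronic energy at ωB97M-V/def2-TZVP on geometries from B3LYP-D3(BJ)/def2-SVP in the gas phase and every barrier as measured from the separated molecules. Now the direction of the change. The blind forecast that the methyl member would have the lower barrier holds: the barrier in electronic energy above the separated molecules at ωB97M-V/def2-TZVP//B3LYP-D3(BJ)/def2-SVP in the gas phase for the methyl member, 11.7 kcal/mol, is lower than that for the methoxycarbonyl member, 18.2 kcal/mol. From one member to the other, the barrier in electronic energy above the separated molecules at ωB97M-V/def2-TZVP//B3LYP-D3(BJ)/def2-SVP in the gas phase of the methoxycarbonyl member lies 6.5 kcal/mol above that of the methyl member. The blind forecast of 3.0 kcal/mol for the gap by which the methyl member would lie below the other, both barriers taken in electronic energy above the separated molecules at ωB97M-V/def2-TZVP//B3LYP-D3(BJ)/def2-SVP in the gas phase, came out 3.5 kcal/mol too small.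

Let us look at each transition state. The methyl member's is exo, the reacting atoms forming a ring of six atoms. The methoxycarbonyl member's is exo as well, with a ring of six atoms, and s-trans: the carbonyl oxygen of the group on C8 lies on the side of its bond to C8 away from the double bond C3-C8.

The group stands on C8, so the bond to ask about is C8-O5, with C9-C4 beside it at the other terminus. Bond orders are Wiberg bond orders in the IAO basis, at B3LYP-D3(BJ)/def2-SVP. Bond by bond, C9-C4 is further along than C8-O5 at the transition state of the methyl member. We put the same question to the other diene. C9-C4 is further along than C8-O5 at the transition state of the methoxycarbonyl member. Setting the members next to each other, the two members are about the same in the mean share of their change in bond order that the two forming bonds have made, the share of its change in bond order that C9-C4 has made, the share of its change in bond order that C8-O5 has made and the synchronicity, all at the transition state. The transition state is central in both members.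

At the end of the path stand the bicyclic adducts, `C[C@]12C=C[C@H](C1)[C@H](C1OCCO1)O2` and `COC(=O)[C@]12C=C[C@H](C1)[C@H](C1OCCO1)O2`. The reaction energy in electronic energy between the separate, relaxed molecules of the two sides at ωB97M-V/def2-TZVP//B3LYP-D3(BJ)/def2-SVP in the gas phase for the methyl member, -19.1 kcal/mol, is lower than that for the methoxycarbonyl member, -12.2 kcal/mol. We close on the two barriers, where the barrier in electronic energy above the separated molecules at B3LYP-D3(BJ)/def2-SVP in the gas phase for the methyl member, 6.9 kcal/mol, is lower than that for the methoxycarbonyl member, 12.7 kcal/mol.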